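Looking at the two molecules on the board, the forecaster thought at once of a dipole adding across an alkene to close a five-membered ring. Let us name things before we go on: partner A is `[CH2:3]=[N+:5](C)[N-:4]C(C)=O`, which bears C3, N4 and N5, and partner B is `[CH2:1]=[C:2](C)OC`, which bears C1 and C2. As drawn, C3 is a methylene end bonded to the positively charged N5, and N4 carries the negative charge and an acetyl group. In the other molecule C1 is the terminal methylene carbon, and C2 bears a methoxy group and a methyl group. The whole change is `CC(=O)[N-:4][N+:5](C)=[CH2:3].CO[C:2](C)=[CH2:1]>>CO[C@:2]1(C)[CH2:3][N:5](C)[N:4](C(C)=O)[CH2:1]1`. C3-C2 forms and N4-C1 forms, and the ring closes through these two bonds.

Now the reasoning from the structures alone. The forecaster reasoned that C1 would be the nucleophilic end of the alkene and that C2 would be the end able to carry positive charge. It reasoned that N4 would be a nucleophilic atom and that C3 would be an electrophilic one. To the forecaster this pairing of ends should be the less natural one in terms of charge, since each new bond would join two atoms of like character. The forecaster concluded that neither new bond would be driven as a donor meeting an acceptor. From that it expected a transition state central between reactants and product in its progress. The forecaster thought that the two substituents on C2 would keep C3 at a greater distance, so that C3-C2 should be the longer of the two forming bonds at the saddle point. It expected N4-C1 to stand somewhat closer. For the barrier the forecaster assumed the middle of the range that it pictured for such additions, because the mismatch of ends and the substitution at C2 should make the reaction harder than the easiest case.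

We turn to the calculation, and we take the geometry before the energy. At the endo saddle point we find a C3-C2 distance of 2.17 Å at the transition state. Endo and exo go by the alkene's methyl group here, and not by its ether group. On this carbon-carbon contact, the forecast of 2.35 Å for C3-C2 is 0.18 Å longer than the calculated value. The other contact of the ring comes out as an N4-C1 distance of 2.21 Å. The forecast of 2.15 Å for N4-C1 is 0.06 Å shorter than the calculated value and counts as a hit. For scale, the finished ring has a C3-C2 distance of 1.54 Å at the product end of the path and an N4-C1 distance of 1.46 Å.

How far have the bonds come at that geometry? A word on the measure: the bond orders are of Wiberg's kind, in the IAO basis, at B3LYP-D3(BJ)/def2-SVP. By that measure C3-C2 has covered 39% of the way to its product bond order at the transition state, and N4-C1 has covered 33% of the way to its product bond order. Over the pair, the two forming bonds have made 36% of their change in bond order on average. The calculation also says that along the path the bonds change in one stage. As to where the saddle point lies between the two ends, the blind forecast that the transition state would be central does not hold: the saddle point is early.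

What remains on the board is the height of the climb. Our convention for it: barriers are counted from the complex of the two partners; unless something else is named they are given in electronic energy, in the gas phase, at ωB97M-V/def2-TZVP//B3LYP-D3(BJ)/def2-SVP. The far end of the path is reached with a reaction energy in electronic energy between the minima at the two ends of the path at ωB97M-V/def2-TZVP//B3LYP-D3(BJ)/def2-SVP in the gas phase that comes to -37.2 kcal/mol. Splitting the climb into its parts for the two molecules, we read that the 18.2 kcal/mol of electronic energy to distort partner A, the 11.7 kcal/mol of electronic energy to distort partner B and the electronic interaction energy of -15.2 kcal/mol between them add up to the barrier of 14.7 kcal/mol in electronic energy above the separated molecules at B3LYP-D3(BJ)/def2-SVP in the gas phase. For the climb itself the computed answer is a barrier of 22.4 kcal/mol in electronic energy above the complex of the two partners at ωB97M-V/def2-TZVP//B3LYP-D3(BJ)/def2-SVP in the gas phase. Set against that number, the blind forecast of 17.0 kcal/mol for the barrier in electronic energy above the complex of the two partners at ωB97M-V/def2-TZVP//B3LYP-D3(BJ)/def2-SVP in the gas phase lies 5.4 kcal/mol under the calculated value.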